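Both partners are the same molecule, `O=C=CF`. Each has a central carbon that is doubly bonded to an oxygen on one side and to a terminal carbon on the other, and that terminal carbon bears one hydrogen and one fluorine. In the labelled reaction `O=[C:7]=[CH:6]F.FC=[C:9]=[O:3]>>O=[C:7]1[C@@H:6](F)/[C:9](=C\F)[O:3]1`, C6 is the fluorine-bearing terminal carbon of one partner and C7 its central carbon. C9 and O3 are the central carbon and the oxygen of the other partner.

Which bonds must change? C6-C9 forms and C7-O3 forms. The product `O=[C:7]1[O:3]/[C:9](=C/F)[C@@H:6]1F` is a four-membered ring that holds one oxygen, with a carbonyl group at C7, a fluorine at C6 and a fluorinated double bond standing outside the ring at C9.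

How high should the climb be? The forecaster reasoned that the fluorine on C6 would slow the attack of that carbon on C9, and that the fluorine of the other partner would make C9 a readier target. It reasoned that the two effects would about cancel, so that the barrier should stay close to that of the unfluorinated parent.

What should the step release? The forecaster argued that two cumulated double bonds would be traded for two single bonds at the price of a small ring. It expected fluorine on the newly tetrahedral C6 to help the product side, so that the step should come out somewhat further down than for the parent.

A convention comes before any energy: what follows is electronic energy at ωB97M-V/def2-TZVP on geometries from B3LYP-D3(BJ)/def2-SVP in the gas phase wherever nothing else is named, with each barrier counted from the separated molecules. The saddle point then stands at a barrier of 8.0 kcal/mol in electronic energy above the separated molecules at ωB97M-V/def2-TZVP//B3LYP-D3(BJ)/def2-SVP in the gas phase. The blind forecast of 27.0 kcal/mol for the barrier in electronic energy above the separated molecules at ωB97M-V/def2-TZVP//B3LYP-D3(BJ)/def2-SVP in the gas phase lies 19.0 kcal/mol over the calculated value.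

For the two sides of the reaction, the calculation finds a -49.4 kcal/mol reaction energy in electronic energy between the separate, relaxed molecules of the two sides at ωB97M-V/def2-TZVP//B3LYP-D3(BJ)/def2-SVP in the gas phase. On the energy of the step, the blind forecast of -22.0 kcal/mol for the reaction energy in electronic energy between the separate, relaxed molecules of the two sides at ωB97M-V/def2-TZVP//B3LYP-D3(BJ)/def2-SVP in the gas phase lies 27.4 kcal/mol over the calculated value.

What does the kind of energy change? With vibrations counted, going from electronic energy to electronic energy with zero-point energy at B3LYP-D3(BJ)/def2-SVP in the gas phase raises the barrier, counted from the separated molecules, by 1.2 kcal/mol. For the thermal step beyond that, going from electronic energy to enthalpy at B3LYP-D3(BJ)/def2-SVP in the gas phase moves the barrier, counted from the separated molecules, by 0.6 kcal/mol, which counts as about the same. The same saddle point quoted otherwise has a barrier of 21.3 kcal/mol in free energy (low modes after Grimme, 1 atm) above the separated molecules at ωB97M-V/def2-TZVP//B3LYP-D3(BJ)/def2-SVP in the gas phase. The standard state of a free energy fixes the concentration or pressure at which every species is counted, which matters wherever two molecules become one. At the other standard state the result is a barrier of 19.4 kcal/mol in free energy (low modes after Grimme, 1 M) above the separated molecules at ωB97M-V/def2-TZVP//B3LYP-D3(BJ)/def2-SVP in the gas phase.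

From where is the count taken? The two partners form a complex on their way in, and from that zero the computed climb is a barrier of 10.6 kcal/mol in electronic energy above the complex of the two partners at ωB97M-V/def2-TZVP//B3LYP-D3(BJ)/def2-SVP in the gas phase.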